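`CN(C)C(=O)[CH:7]=[N+:8]=[N-:9].C[C:2]#[C:3]Br>>CN(C)C(=O)[C@H:7]1[N:8]=[N:9][C:2](C)=[C:3]1Br`

`COC(=O)[CH:7]=[N+:8]=[N-:9].C[C:2]#[C:3]Br>>COC(=O)[C@H:7]1[N:8]=[N:9][C:2](C)=[C:3]1Br`

The pair shown is made of two reactions of a single class: from left to right as drawn, a 1,3-dipolar cycloaddition of a diazo compound to an alkyne each time.

The dimethylcarbamoyl member and the methoxycarbonyl member have the same alkyne on the left-hand side, with a methyl group on C2 and a bromine on C3. Beside it stands a diazo compound, a chain of C7, N8 and N9 with a hydrogen on C7, a plus charge on N8 and a minus charge on N9. On the right-hand side of each reaction there is one molecule, a five-membered ring of C7, N8, N9, C2 and C3. That ring has two new bonds: C7-C3 forms and N9-C2 forms. C7-N8 drops to a single bond, and the triple bond C3-C2 is a double bond in the ring. The two formal charges on the nitrogens are gone. Every pair of atoms bonded on the left-hand side is still bonded on the right-hand side, so no bond breaks. The one group that is changed sits directly on C7, an atom with changing bonds, on both sides: a carbonyl group whose carbon carries a dimethylamino nitrogen in the dimethylcarbamoyl member and a methoxy oxygen in the methoxycarbonyl member. In the ring, C7 is the carbon that holds this group and its hydrogen, between N8 and C3.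

Right-hand side less left-hand side, taken between the separate, relaxed molecules of the two sides: that is either member's reaction energy; the structures of reactants and products were optimised once, at B3LYP-D3(BJ)/def2-SVP, and both levels use them; lower means more negative or less positive, and a lower member is named only where the two differ by more than 1.0 kcal/mol; only the level changes; the reaction energies stay electronic and in the gas phase.

The reaction energies at B3LYP-D3(BJ)/def2-SVP are -53.0 kcal/mol (the dimethylcarbamoyl member) and -49.3 kcal/mol (the methoxycarbonyl member); the dimethylcarbamoyl member's reaction energy is the lower of the two, by 3.7 kcal/mol.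

At ωB97M-V/def2-TZVP the dimethylcarbamoyl member shows a reaction energy of -54.5 kcal/mol, the methoxycarbonyl member one of -51.8 kcal/mol; the difference comes to 2.7 kcal/mol, and the lower value belongs to the dimethylcarbamoyl member.

Subtracting the dimethylcarbamoyl member's reaction energy from the methoxycarbonyl member's gives the energy of a formal exchange: the methoxycarbonyl member's reaction forwards, the dimethylcarbamoyl member's backwards.

The step from B3LYP-D3(BJ)/def2-SVP to ωB97M-V/def2-TZVP changes the reaction energy of the dimethylcarbamoyl member by -1.5 kcal/mol and that of the methoxycarbonyl member by -2.5 kcal/mol; with its sign, the difference is +3.7 kcal/mol before and +2.7 kcal/mol after the change, 1.0 kcal/mol apart.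

In this class, where 329 pairs of 315 reactions are counted, a pair's difference changes by a median of 0.5 kcal/mol, against 2.5 kcal/mol for a reaction energy alone, both as sizes; in eight pairs out of ten the change is 1.6 kcal/mol or less; of 261 pairs with a lower member at B3LYP-D3(BJ)/def2-SVP, that member is still the lower at ωB97M-V/def2-TZVP in 236, the other one in 6, and the call is too close in 19; that count includes this pair.

Looking ahead to the next pair of this class, take the difference as it stands at B3LYP-D3(BJ)/def2-SVP and use that value at ωB97M-V/def2-TZVP: eight pairs out of ten stay within 1.6 kcal/mol; the ranking is kept in 236 of 261 ranked pairs; for a single reaction energy the median shift is 2.5 kcal/mol, two times the difference's 0.5 kcal/mol or more; the accuracy of either level is not what these counts test.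

In this pair the difference changes by 1.0 kcal/mol, within the rule's 1.6 kcal/mol; the dimethylcarbamoyl member stays the lower member, at B3LYP-D3(BJ)/def2-SVP and at ωB97M-V/def2-TZVP.

How often such an estimate holds was counted on some computed cases of the class; for further cases it may hold less often.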